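The forecaster in this case worked from drawn structures alone and had no number from the calculation before it. Its evidence is this step, with the reacting atoms labelled: `C/[CH:3]=[CH:1]\[CH2:7][O:9]/[CH:5]=[CH:4]/c1ccc(F)cc1>>C[C@H:3]([CH:1]=[CH2:7])[C@H:4](c1ccc(F)cc1)[CH:5]=[O:9]`. In the reactant, C3 carries a methyl group and is doubly bonded to C1. C1 is joined to the methylene carbon C7, C7 to the oxygen O9, and O9 to C5. C5 is doubly bonded to C4, which carries the para-fluorophenyl group. In the product, C3 carries the methyl group and a vinyl group made of C1 and C7, while C4 carries the aryl group and the aldehyde carbon C5.

The step drawn here, read from left to right, is a Claisen-type [3,3]-sigmatropic rearrangement of an allyl vinyl or allyl aryl ether, sulfide or amine.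

Reading across the arrow, C4-C3 forms and O9-C7 breaks. C5-O9 rises to a double bond and C7-C1 rises to a double bond. C4-C5 drops to a single bond and C1-C3 drops to a single bond. The six atoms C3, C1, C7, O9, C5 and C4 make up the ring of the reacting atoms. The case under discussion is the boat, in which these atoms lie roughly as in the boat form of cyclohexane and not as in its chair form.

The forecaster reasoned that the boat would eclipse the two allylic fragments and cost energy against a chair-like arrangement. It reasoned that the aryl group on C4 should stabilize the starting material through conjugation with the double bond at C4. The same group was thought to delocalize the partial radical or cationic character building at C4 in the transition state, though cationic character there is probably a mistake, since C4 belongs to the enolate-like fragment. The forecaster judged that these two effects would roughly cancel. The forecaster thought the methyl group on C3 would be mildly stabilizing for the same reason. A further penalty was expected from flagpole contact between the methyl and the aryl group in the boat, but this premise is mistaken, since the flagpole positions are on C1 and C5, which carry neither group. The forecaster concluded that the barrier should stand above that of an unsubstituted chair path.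

For the geometry, the forecaster expected O9-C7 to be further on in breaking than C4-C3 in forming. It reasoned that oxygen should be a good leaving partner and that the carbonyl should already be developing. The forecaster thought the boat and the aryl group should both loosen the forming bond. The forecaster concluded that the transition state would be central.

What the calculation gives can now be taken one item at a time, beginning with the energy.

Unless the sentence names something else, read every energy as electronic energy at ωB97M-V/def2-TZVP on geometries from B3LYP-D3(BJ)/def2-SVP in the gas phase and every barrier as measured from the minimum at the reactant end of the path.

The calculation assigns this step a barrier that comes to 36.1 kcal/mol above the minimum at the reactant end of the path, in electronic energy at ωB97M-V/def2-TZVP//B3LYP-D3(BJ)/def2-SVP in the gas phase. The blind forecast of 32.0 kcal/mol for the barrier in electronic energy above the minimum at the reactant end of the path at ωB97M-V/def2-TZVP//B3LYP-D3(BJ)/def2-SVP in the gas phase proved 4.1 kcal/mol too low. For the step as a whole, the energy balance is a reaction energy of -13.8 kcal/mol between the minima at the two ends of the path, in electronic energy at ωB97M-V/def2-TZVP//B3LYP-D3(BJ)/def2-SVP in the gas phase.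

The geometry of the saddle point comes next, beginning with the carbon-carbon bond. The optimised structure has C4-C3 measuring 2.53 Å at the transition state. The forecast of 2.30 Å for C4-C3 proved 0.23 Å too short. For comparison, the path ends with C4-C3 measuring 1.56 Å at the product end of the path.

The carbon-oxygen bond can be followed in the same way. The path begins with O9-C7 measuring 1.43 Å at the reactant end of the path. The transition state has O9-C7 measuring 2.05 Å at the transition state. The forecast of 1.95 Å for O9-C7 proved 0.10 Å too short, which counts as a hit.

Lengths alone leave open how the bonding is shared out around the ring, and so the electronic description comes in here. By bond order is meant the Wiberg bond order in the IAO basis, by charge the IAO charge, at B3LYP-D3(BJ)/def2-SVP. The two bonds drawn as forming and breaking carry a bond order of 0.22 for C4-C3 at the transition state and a bond order of 0.33 for O9-C7. The carbonyl and alkene bonds in the making appear with a bond order of 1.46 for C5-O9 and a bond order of 1.43 for C7-C1. The remaining two bonds of the ring appear with a bond order of 1.43 for C4-C5 and a bond order of 1.51 for C1-C3.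

Progress along the path can be stated bond by bond. C4-C3 has covered 23% of the way to its product bond order, and O9-C7 has covered 64% of the way to its product bond order. The two forming and breaking bonds have made 44% of their change in bond order on average, and the calculation gives a synchronicity of 0.53 at the transition state. The path has a single stage. The blind forecast that the transition state would be central holds: the transition state is central.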